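`F[C:4]([CH:3]=[CH2:5])=[CH2:1].C/[CH:7]=[CH:2]/C=O`

Two sigma bonds have to be made: C5-C2 forms and C1-C7 forms. They join the terminal carbons of the diene `[CH2:5]=[CH:3][C:4](=[CH2:1])F` to the two alkene carbons of the enal `C/[CH:7]=[CH:2]/C=O`. Within the diene, C5-C3 drops to a single bond and C4-C1 drops to a single bond, while C3-C4 rises to a double bond. In the enal, C2-C7 drops to a single bond. The product `C[C@H:7]1[CH2:1][C:4](F)=[CH:3][CH2:5][C@@H:2]1C=O` is a cyclohexene that carries fluorine on C4, a methyl group on C7 and the aldehyde group on C2. At the transition state the reacting atoms form a ring of six atoms, with the diene s-cis and the approach endo. How high does this saddle point lie, and what does the answer depend on? A convention is needed at this point: unless something else is named, an energy here is an electronic energy at ωB97M-V/def2-TZVP on geometries from B3LYP-D3(BJ)/def2-SVP in the gas phase, and a barrier is counted from the separated molecules. Under this convention the computed climb is a barrier of 20.4 kcal/mol in electronic energy above the separated molecules at ωB97M-V/def2-TZVP//B3LYP-D3(BJ)/def2-SVP in the gas phase.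

What does each further kind of energy do to this figure? For the vibrational ground level, going from electronic energy to electronic energy with zero-point energy at B3LYP-D3(BJ)/def2-SVP in the gas phase raises the barrier, counted from the separated molecules, by 1.9 kcal/mol. The corresponding value is a barrier of 22.3 kcal/mol in electronic energy with zero-point energy above the separated molecules at ωB97M-V/def2-TZVP//B3LYP-D3(BJ)/def2-SVP in the gas phase. The enthalpy of activation is the difference in enthalpy between the transition state and the chosen starting point, that is, the electronic energy difference with zero-point and thermal corrections included. For this quantity, going from electronic energy to enthalpy at B3LYP-D3(BJ)/def2-SVP in the gas phase moves the barrier, counted from the separated molecules, by 1.0 kcal/mol, which counts as about the same. The calculation finds a barrier of 21.4 kcal/mol in enthalpy above the separated molecules at ωB97M-V/def2-TZVP//B3LYP-D3(BJ)/def2-SVP in the gas phase. The next kind is the free energy, and here going from electronic energy to free energy (harmonic, 1 atm) at B3LYP-D3(BJ)/def2-SVP in the gas phase raises the barrier, counted from the separated molecules, by 15.2 kcal/mol. This saddle point then stands at a barrier of 35.6 kcal/mol in free energy (harmonic, 1 atm) above the separated molecules at ωB97M-V/def2-TZVP//B3LYP-D3(BJ)/def2-SVP in the gas phase. How are the low modes treated? With the alternative treatment the result is a barrier of 35.9 kcal/mol in free energy (low modes after Grimme, 1 atm) above the separated molecules at ωB97M-V/def2-TZVP//B3LYP-D3(BJ)/def2-SVP in the gas phase. Which standard state is meant? With the other standard state the same saddle point has a barrier of 34.0 kcal/mol in free energy (low modes after Grimme, 1 M) above the separated molecules at ωB97M-V/def2-TZVP//B3LYP-D3(BJ)/def2-SVP in the gas phase.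

From where is the count started? A second starting point is available for two molecules that meet. For it the optimised structures yield a barrier of 19.1 kcal/mol in electronic energy above the complex of the two partners at ωB97M-V/def2-TZVP//B3LYP-D3(BJ)/def2-SVP in the gas phase. The free energy from the same zero comes out as a barrier of 22.7 kcal/mol in free energy (low modes after Grimme, 1 M) above the complex of the two partners at ωB97M-V/def2-TZVP//B3LYP-D3(BJ)/def2-SVP in the gas phase. As for the geometry level itself, the barrier in electronic energy at B3LYP-D3(BJ)/def2-SVP in the gas phase counted from the complex of the two partners and that counted from the separated molecules lie 0.4 kcal/mol apart, which counts as about the same. Keep basis-set superposition in mind: with a double-zeta basis, partners that sit close use each other's basis functions, so the complex and the saddle point both come out a few kcal/mol too low relative to the separated molecules.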